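How close has the trifluoromethyl radical come to the methylene carbon of this ester at the saddle point? The step as drawn: `O(C([C:8]([C@H](O)/C=C(/CCC=C(C)C)C)=[CH2:4])=O)C.F[C:9](F)F>>C(C/C(=C/[C@H]([C:8](C(OC)=O)[CH2:4][C:9](F)(F)F)O)C)C=C(C)C`. What happens here is an addition of a carbon radical at the unsubstituted end of an alkene that bears a carbonyl group. Take the reacting atoms one at a time. C4 is the methylene carbon of the substrate, and it carries two hydrogens besides its link to C8. C8 bears the ester group and the carbon with the hydroxyl group. Beyond that carbon runs the chain with its two other carbon-carbon double bonds, and both stay as drawn. C9 is the radical carbon with its three fluorines. One bond forms, C4-C9, and C4-C8 becomes single. In the product C8 holds the unpaired electron beside the ester group. Two questions open up. How long is the forming bond at the saddle point, and how much has the double bond stretched there? The substrate has a C4-C8 separation of 1.33 Å at the reactant end of the path. The transition state shows C4-C9 at 2.47 Å at the transition state, beside C4-C8 of length 1.34 Å in the transition state. The product shows C4-C9 measuring 1.51 Å at the end of the path, with C4-C8 of length 1.49 Å in the path's last minimum. That leaves the energy. Both geometries and energies were obtained with a neural network potential, OrbMol v2. Throughout, numbers mean gas-phase electronic energy, counted from the partners' complex. How high is the climb for this addition? The step has a barrier that comes to 2.3 kcal/mol. And where does the step finish? The calculation closes it with a reaction energy that comes to -42.8 kcal/mol from one end of the path to the other. The start is one located arrangement of the partners, in one conformer, which need not be the lowest. The potential was built to copy ωB97M-V in def2-TZVPD.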